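Which bonds have to be made and broken in `O=[C:1]=[CH:7]Cl.CC(C)[C:3](C)=[C:9]=O>>CC(C)[C@@:3]1(C)[C:1](=O)[C@H:7](Cl)[C:9]1=O`?

The step drawn here, read from left to right, is a [2+2] cycloaddition of two ketenes to a cyclobutane-1,3-dione.

Two bonds form, C7-C9 and C1-C3. None of the drawn bonds is lost outright: C7-C1 drops to a single bond, and C3-C9 drops to a single bond.

Which molecules carry these atoms? On the left stands chloroketene, whose ketene unit runs from its oxygen through C1 to C7. Beside it stands a second ketene, whose unit runs from its oxygen through C9 to C3. On the right stands one molecule, the dione.

Which kind of atom meets which? Each new bond joins the carbonyl carbon of one ketene to the end carbon of the other: C9 meets the end carbon C7, and C1 meets the end carbon C3.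

What does the product's ring contain? C1, C7, C9 and C3 make up a four-membered ring, and C1 and C9 are its two carbonyl carbons.

What sits at the reacting atoms? The chlorine and a hydrogen stand on C7, and the methyl and isopropyl groups stand on C3. C7 and C3 are stereocentres in the product as drawn.

The class is one in which two molecules become one; both reaction energies are taken between the separate, relaxed molecules of the two sides, the reactant side's energy being taken off the product side's; the geometries, the harmonic frequencies and the energies all come from one level, B3LYP-D3(BJ)/def2-SVP in the gas phase; free energies are for ideal gases at 298.15 K, each species at 1 atm. A correction of +16.7 kcal/mol leads from this step's reaction energy of -34.7 kcal/mol in electronic energy to -18.0 kcal/mol in free energy. +14.3 kcal/mol is the entropy term by itself: two freely moving molecules have become one, which trades translation and rotation for vibration; the remaining +2.4 kcal/mol of the correction comes from zero-point energy and thermal enthalpy. Class aside, over 22,021 computed steps in which two molecules become one, none larger than 28 non-hydrogen atoms, the correction has a median of +18.1 kcal/mol, and four in five lie between +16.1 kcal/mol and +19.7 kcal/mol; a step of an unknown class can go by this: add 18.1 kcal/mol to its electronic reaction energy, give or take 2.0 kcal/mol. That count is mostly of cycloadditions, though, and a whole class of any kind can lie outside its margin, often at about 15 kcal/mol. The 52 steps counted for this class have their median correction at +16.6 kcal/mol, and four in five of the corrections lie between +15.8 kcal/mol and +17.3 kcal/mol; this step's own correction lies inside that range. For a further step of the class: add 16.6 kcal/mol to its electronic reaction energy to obtain the one in free energy; margin 0.8 kcal/mol (how far that range reaches from its median); both margins are on the correction between the two kinds of energy, neither on the level's own error. Worked on this step, the rule by the count of molecules gives -16.6 kcal/mol; computed: -18.0 kcal/mol; 1.4 kcal/mol apart, inside the count's margin of 2.0 kcal/mol. Worked with the class's median, -34.7 kcal/mol plus 16.6 kcal/mol comes to -18.1 kcal/mol, 0.1 kcal/mol from the computed -18.0 kcal/mol, inside the class's margin of 0.8 kcal/mol; on this step the class's rule is the closer of the two.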